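Which molecules meet, and which atoms join? The drawing says it: `C1[C@@H](O)C[C@H](C=1)n1ncc2c1ncnc2NC(=O)c1ccc(cc1)-[c:1]1[n:3][n:6][c:2]([n:10][n:5]1)C.C1[CH:7]=[CH:9]C1>>c12ncnc(c1cnn2[C@@H]1C[C@H](O)C=C1)NC(c1ccc(cc1)[C@:1]12[N:5]=[N:10][C@@:2]([C@H:7]3[C@@H:9]1CC3)(C)[N:6]=[N:3]2)=O`. The forecaster thought that the electron-poor ring of the substrate should react as a diene across its two ring carbons, and that the cyclobutene should supply the double bond. The reaction is a cycloaddition of an alkene to a tetrazine, as far as the bicycle that still holds nitrogen. C1-C9 and C2-C7 are the two bonds that form.

How hard should that be? The forecaster reasoned that the double bond of the cyclobutene would pyramidalise easily and need less distortion than that of an open alkene. The forecaster judged the tetrazine only moderately activated. It reasoned that the methyl group on C2 would donate slightly and lower the electrophilicity of the ring. It thought the aryl group on C1 roughly neutral to mildly withdrawing. The forecaster argued that an electronic energy would carry no entropy penalty, and that dispersion attraction at the saddle point should help as well. It inferred its figure for the barrier from these points.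

What should the two new bonds look like? The forecaster reasoned that a strongly exothermic addition should have an early transition state with both forming bonds long. It expected the two ends to differ only slightly. The forecaster argued that attack at C1 would sacrifice conjugation between the aryl group and the ring. It reasoned that the aryl group could stabilise developing character at C1 if C2 bonded first. The forecaster concluded that C2-C7 should be slightly shorter than C1-C9.

How large is the barrier, then? Any answer needs its convention: the zero is the separate molecules, in gas-phase electronic energy. OrbMol v2 (a neural network potential) yielded both geometries and energies. The potential aims to copy ωB97M-V/def2-TZVPD. Energies and geometries both include a correction from a small network taught on similar steps at the potential's target DFT level. The calculation finds an activation barrier of 8.1 kcal/mol. The blind forecast of 11.0 kcal/mol for the barrier lies 2.9 kcal/mol over the calculated value. And what does the step come to as a whole? The answer is a -29.8 kcal/mol reaction energy between the isolated, relaxed molecules of the two sides. The barrier rests on one initial conformer.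

What has happened to the bonds at the transition state? A measure is needed before that can be asked: GFN2-xTB yielded both the charges and the Wiberg bond orders. The two new bonds show a C1-C9 bond order of 0.27 in the transition state and a C2-C7 bond order of 0.31. Between the two alkene carbons the computed structure has a C9-C7 bond order of 1.52. And the ring of the substrate? Around C1 it shows an N5-C1 bond order of 1.24 and a C1-N3 bond order of 1.23. Around C2 it shows a C2-N10 bond order of 1.23 and a C2-N6 bond order of 1.23. The two nitrogen-nitrogen bonds of the ring show an N10-N5 bond order of 1.53 and an N3-N6 bond order of 1.55.

Has charge moved between the two molecules? The cyclobutene has given up electron density at the saddle point, and the substrate has taken up electron density at the transition state.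

That leaves the distances, and the product gives the scale for them: it has C1-C9 at 1.55 Å at the end of the path and C2-C7 at 1.54 Å at the product end of the path. The saddle point has a C1-C9 separation of 2.18 Å. The guess of 2.27 Å for C1-C9 is 0.09 Å longer than the calculated value. For the pair of new bonds, C1-C9 at the saddle point, 2.18 Å, is longer than C2-C7, 2.12 Å. The blind forecast of 2.22 Å for C2-C7 in the transition state is 0.10 Å longer than the calculated value.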